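`C[N-:3][N+:8]#[C:1]C(F)(F)F.[CH2:4]=[CH2:5]`

Let us begin with the ring on the board, five atoms in all: C1, N8, N3, C5 and C4. These are the reacting atoms, and every bond that changes in this step lies in that ring. Here is the reaction as drawn: `C[N-:3][N+:8]#[C:1]C(F)(F)F.[CH2:4]=[CH2:5]>>C[N:3]1[N:8]=[C:1](C(F)(F)F)[CH2:4][CH2:5]1`. As drawn, from left to right, this step is a 1,3-dipolar cycloaddition of a nitrile imine to an alkene.

Take the left-hand side atom by atom. A methyl group sits on N3, and N3 carries the formal negative charge. N3 is joined to N8, which carries the formal positive charge. N8 is joined to C1 by a triple bond, and C1 bears the trifluoromethyl group. The other partner is the alkene, with C4 and C5 joined by a double bond.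

Now the right-hand side. The ring is closed and both formal charges are gone. C1 is bonded to C4 and N3 to C5, so two bonds form, C1-C4 and N3-C5. C4-C5 drops to a single bond. The link between C1 and N8 is drawn as a double bond in the ring, where the left-hand side has a triple bond. N3 and N8 stay joined, the trifluoromethyl group stays on C1 and the methyl group stays on N3.

So what is open? Where on the path does the transition state lie? How high is the barrier? Does the path run in a single stage or in several? Do the two new bonds change together, or one after the other? And how much energy separates the two ends of the path?

We need a word on the numbers that we are about to write up. What follows is electronic energy at B3LYP-D3(BJ)/def2-SVP in the gas phase wherever nothing else is named, with each barrier counted from the complex of the two partners. Charges are IAO charges and bond orders are Wiberg bond orders in the IAO basis.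

We walk the path from the reactant end, and what we watch are the two gaps in the ring, between C1 and C4 and between N3 and C5. 2% into the stretch of the path in which the bonds change, the electronic energy at B3LYP-D3(BJ)/def2-SVP in the gas phase stands at 3.3 kcal/mol above the complex of the two partners; C1-C4 is 2.73 Å long (bond order 0.06), N3-C5 is 2.82 Å long (0.05).

Now we move on to the top of the climb. The transition state lies at 33% of the stretch of the path in which the bonds change, and judged by how far the bond changes have come, the transition state is early. The height of that top is the next thing to write down. The calculation has a barrier of 5.8 kcal/mol in electronic energy above the complex of the two partners at B3LYP-D3(BJ)/def2-SVP in the gas phase, and beside it we set a barrier of 8.4 kcal/mol in electronic energy above the complex of the two partners at ωB97M-V/def2-TZVP//B3LYP-D3(BJ)/def2-SVP in the gas phase.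

How many stages are there on the way through? The path has a single stage.

Then the timing of the two new bonds. C1-C4 reaches half of its change at 51% of the stretch of the path in which the bonds change, and N3-C5 reaches half of its change at 59% of that stretch.

Now we go to the closing part of the stretch and read the same two distances in the ring once more. 97% into the stretch of the path in which the bonds change, the electronic energy at B3LYP-D3(BJ)/def2-SVP in the gas phase stands at 48.5 kcal/mol below the complex of the two partners; C1-C4 is 1.56 Å long (bond order 0.97), N3-C5 is 1.70 Å long (0.88). The point at 97% of that stretch is not the path's end: its energy stands 18.9 kcal/mol above the minimum at the product end of the path. The whole step has a reaction energy in electronic energy between the minima at the two ends of the path at B3LYP-D3(BJ)/def2-SVP in the gas phase that comes to -67.4 kcal/mol.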